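The bonds to be made and broken are read from `N#Cc1ccc([C@H:2]2[CH:5]=[CH:3][O:6]2)cc1>>N#Cc1ccc(/[CH:2]=[CH:5]/[CH:3]=[O:6])cc1`. The step drawn here, read from left to right, is a four-electron ring opening of a 2H-oxete. O6-C2 breaks, and no bond forms between atoms that are apart in the reactant. C5-C2 rises to a double bond, C3-C5 drops to a single bond, and O6-C3 rises to a double bond. The reactant holds a four-membered ring made of C2, C5, C3 and O6. C2 is the saturated carbon of that ring: it is a stereocentre as drawn, and it carries one hydrogen and a phenyl ring with a cyano group para to the point of attachment. C5 and C3 each carry one hydrogen, and O6 is bonded to C2 and C3 alone. The product is an open chain with the same atoms, an aldehyde in which C3 is the carbonyl carbon and O6 its oxygen. In it, C2 is an alkene carbon, and the stereocentre of the reactant is gone. The C5-C2 double bond is drawn trans, with the aryl group on C2 and the aldehyde carbon C3 on C5 on opposite sides. A solvent model enters by single points alone, on the geometries optimised in the gas phase; barriers are heights above the reactant at its lowest located minimum; barriers are told in electronic energy, at B3LYP-D3(BJ)/def2-SVP. From the gas phase to a conductor-like polarizable continuum model of toluene this step's barrier goes from 18.1 kcal/mol to 17.5 kcal/mol; that makes a shift of -0.6 kcal/mol. Across the 318 steps counted in this class, this change of medium moves the barrier by -0.9 kcal/mol in the median; -1.3 kcal/mol to -0.4 kcal/mol covers eight of ten steps; this step is one of the counted; it lies within that span. If a further step of this class is in question, to get the barrier in the conductor-like model of toluene, take 0.9 kcal/mol off the one in the gas phase; the margin that goes with the estimate is 0.5 kcal/mol, the span's greatest distance from the median; the margin tells how well the one medium's barrier can stand in for the other's, nothing on the continuum model's accuracy; at 0.5 kcal/mol the margin is over half of the median's 0.9 kcal/mol: the rule says which way the barrier shifts rather than how far. Worked through for this step, 18.1 kcal/mol less 0.9 kcal/mol equals 17.2 kcal/mol; computed in the conductor-like model of toluene, the barrier is 17.5 kcal/mol; the two lie 0.3 kcal/mol apart, inside the margin; the barrier in the gas phase, left as it is, lies 0.6 kcal/mol from the value computed in the conductor-like model of toluene.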